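In `C[C:10](=[O:5])[C:6](C1CCC1)=[C:3]=[O:7].[CH:9]#[CH:1]>>C[c:10]1[o:5][cH:9][cH:1][c:3](=[O:7])[c:6]1C1CCC1`, C6 of the ketene carries a cyclobutyl group and is bonded to C10 on one side and to C3 on the other. C10 bears a methyl group and a doubly bonded O5, which makes it the carbonyl carbon of an acetyl group. C3 is the ketene carbon, doubly bonded to both C6 and O7. The alkyne consists of C9 and C1, joined by a triple bond, and each of these carbons bears one hydrogen.

The step drawn here, read from left to right, is a [4+2] cycloaddition of an alpha-oxoketene with an alkyne to a 4H-pyran-4-one.

Which atoms of the ketene meet the alkyne? The chain O5, C10, C6, C3 has four atoms, and its two ends, O5 and C3, are the atoms that meet it. The methyl group on C10 and the cyclobutyl group on C6 stand on the two inner atoms of this chain.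

Which bonds are new? Two bonds form. O5-C9 joins the acetyl oxygen to one alkyne carbon, and C3-C1 joins the ketene carbon to the other. No drawn bond breaks.

What becomes of the bonds already present? O5-C10 drops to a single bond. C10-C6 rises to a double bond. C6-C3 drops to a single bond. C9-C1, a triple bond in the alkyne, is a double bond as drawn in the product. C3-O7 is drawn double on both sides of the arrow.

What is new in the product? The two new bonds close a six-membered ring that holds O5 as its one ring oxygen. C3 is now a ring carbon bearing the carbonyl oxygen O7, C9 and C1 each bear their hydrogen, C10 bears the methyl group and C6 the cyclobutyl group.

Counted from the separated molecules; in this class two molecules meet at the saddle point; all at B3LYP-D3(BJ)/def2-SVP, geometries and harmonic frequencies too, as ideal gases at 298.15 K and 1 atm each. From electronic to Gibbs free energy a barrier adds three changes: zero-point energy, thermal enthalpy, and entropy times minus the temperature. In electronic energy 18.3 kcal/mol, in free energy 29.6 kcal/mol: this reaction's correction comes to +11.3 kcal/mol. The entropy term alone comes to +11.2 kcal/mol: at the saddle point two molecules move as one unit, and free motion has turned into vibration. 239 reactions counted for the class: a median correction of +12.7 kcal/mol, four in five between +11.4 kcal/mol and +13.9 kcal/mol; here it lies under that range. What to try on a further reaction of the class: add 12.7 kcal/mol, allow a margin of 1.3 kcal/mol; at least four cases in five stayed inside that. This reaction's own sum, 31.0 kcal/mol, misses the computed 29.6 kcal/mol by 1.4 kcal/mol: outside the margin.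

How often such an estimate holds was counted on some computed cases of the class; for further cases it may hold less often.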